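`CC[C:8]#[N+:9][N-:7]C.CC(C)[C:5]#[CH:4]>>CC[c:8]1[n:9][n:7](C)[cH:4][c:5]1C(C)C`

`CC[C:8]#[N+:9][N-:7]C.O=[N+]([O-])c1ccc([C:5]#[CH:4])cc1>>CC[c:8]1[n:9][n:7](C)[cH:4][c:5]1-c1ccc([N+](=O)[O-])cc1`

The two reactions drawn here belong to one class: read from left to right, each is a 1,3-dipolar cycloaddition of a nitrile imine to an alkyne.

Both reactions start from one nitrile imine, a chain of three atoms: C8, N9 and N7. C8 carries an ethyl group and is drawn with a triple bond to N9. N9 bears the formal positive charge, and N7 bears the formal negative charge and a methyl group. The partner in each reaction is a terminal alkyne, with C5 and C4 joined by a triple bond and a hydrogen atom on C4. Two bonds form in each reaction, C8-C5 and N7-C4, and no bond breaks. The drawn triple bonds C8-N9 and C5-C4 both remain as bonds of the new ring, which holds five atoms: C8, N9, N7, C4 and C5.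

The one group that is changed sits on C5, an atom that gains a bond. In the isopropyl member it is an isopropyl group, attached to C5 through its central carbon. In the 4-nitrophenyl member it is a benzene ring attached to C5 through one ring carbon, with a nitro group on the ring carbon opposite. Each product is a pyrazole with the ethyl group on C8, the methyl group on N7, a hydrogen atom on C4 and the changed group on C5.

Electronic energy and the gas phase apply to every barrier here; one set of geometries, from B3LYP-D3(BJ)/def2-SVP, serves both levels; which barrier is the lower is said only for gaps over 1.0 kcal/mol; both members' barriers are counted from the separated molecules.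

At M06-2X/def2-TZVP the barrier is 9.6 kcal/mol for the isopropyl member and 5.7 kcal/mol for the 4-nitrophenyl member: the two lie 3.9 kcal/mol apart, and the 4-nitrophenyl member has the lower barrier.

The isopropyl member comes to a barrier of 8.0 kcal/mol at ωB97M-V/def2-TZVP, the 4-nitrophenyl member to one of 4.4 kcal/mol: the two lie 3.6 kcal/mol apart, and the 4-nitrophenyl member has the lower barrier.

The isopropyl member's barrier moves by -1.6 kcal/mol from M06-2X/def2-TZVP to ωB97M-V/def2-TZVP, the 4-nitrophenyl member's by -1.3 kcal/mol; the gap between the two, counted as the 4-nitrophenyl member's barrier less the isopropyl member's, changes from -3.9 kcal/mol to -3.6 kcal/mol, by 0.3 kcal/mol.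

For the 134 pairs counted in this class, which 152 reactions make up, a gap moves by 0.2 kcal/mol in the median where a barrier moves by 1.5 kcal/mol (sizes alone), and by 0.5 kcal/mol or less in eight pairs of ten; the order that is called at M06-2X/def2-TZVP, in 79 pairs, stands at ωB97M-V/def2-TZVP in 73, is turned round in none and is too close to call in 6; this pair is one of those counted.

Where a further pair of the class comes in, the gap at M06-2X/def2-TZVP carries over to ωB97M-V/def2-TZVP as it is, within 0.5 kcal/mol in eight cases of ten; the barriers themselves move at least twice as far: 1.5 kcal/mol in the median against 0.2 kcal/mol; none of these numbers says how accurate either level is.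

Worked on this pair: a move of 0.3 kcal/mol, within the allowance of 0.5 kcal/mol; the 4-nitrophenyl member has the lower barrier at M06-2X/def2-TZVP and at ωB97M-V/def2-TZVP alike: the order holds.

How often such an estimate holds was counted on some computed cases of the class; for further cases it may hold less often.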